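`C1COC([C:2](=[O+:1][O-:6])[CH:7]2OCCO2)O1>>C1COC([C:2]([O:1][OH:6])=[C:7]2OCCO2)O1`

`C1CC([C:2](=[O+:1][O-:6])[CH:7]2CCC2)C1>>C1CC([C:2]([O:1][OH:6])=[C:7]2CCC2)C1`

As drawn, from left to right, either reaction is a 1,4-shift of a hydrogen from the syn alkyl group of a carbonyl oxide to its end oxygen.

Both reactions start from the same core: a carbonyl oxide, with C2 double-bonded to the positively charged O1, and O1 bonded to the negatively charged O6. C2 carries two identical rings, and one of them is joined through C7, the ring carbon that holds H7. In each reaction the H7-O6 bond forms and the H7-C7 bond breaks. C7-C2 rises to a double bond, and C2-O1 drops to a single bond. The one change from member to member is the type of ring on C2. In the 1,3-dioxolan-2-yl member each ring has five atoms, three carbons and two oxygens, and the two oxygens flank the carbon that links the ring to the core. In the cyclobutyl member each ring has four atoms, all of them carbon. One ring contains C7, the atom that loses H7. The other ring sits on C2, next to C7, and keeps all its own bonds as drawn. Each product is an alkene with C7 still in its ring and a hydroperoxide group, O1-O6-H7, on C2.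

Every barrier below is an electronic energy in the gas phase; which barrier is the lower is said only for gaps over 1.0 kcal/mol; a barrier means, for both members, the height above the reactant at its lowest located minimum; one set of geometries, from B3LYP-D3(BJ)/def2-SVP, serves both levels.

For the 1,3-dioxolan-2-yl member the barrier at B3LYP-D3(BJ)/def2-SVP is 22.7 kcal/mol, for the cyclobutyl member it is 17.0 kcal/mol: the two lie 5.7 kcal/mol apart, and the cyclobutyl member has the lower barrier.

At B3LYP-D3(BJ)/def2-TZVP the barrier is 23.9 kcal/mol for the 1,3-dioxolan-2-yl member and 19.1 kcal/mol for the cyclobutyl member; between the two lies a gap of 4.8 kcal/mol, the cyclobutyl member being the lower.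

With the change of level the 1,3-dioxolan-2-yl member's barrier moves by +1.2 kcal/mol and the cyclobutyl member's by +2.1 kcal/mol; the gap, the cyclobutyl member's barrier less the 1,3-dioxolan-2-yl member's, goes from -5.7 kcal/mol to -4.8 kcal/mol: a move of 0.9 kcal/mol.

For the 82 pairs counted in this class, which 38 reactions make up, the sizes of the moves have these medians: 1.4 kcal/mol for a barrier, 0.4 kcal/mol for a gap; for eight of ten gaps the move is 0.9 kcal/mol or less; among the 54 pairs with a called gap at B3LYP-D3(BJ)/def2-SVP the order is the same at B3LYP-D3(BJ)/def2-TZVP for 51, the other way round for none and too close to call for 3; this pair is among those counted.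

With a further pair of the class in view, the gap at B3LYP-D3(BJ)/def2-SVP stands for the gap at B3LYP-D3(BJ)/def2-TZVP, give or take 0.9 kcal/mol in eight cases of ten; a single barrier is another matter: its median move, 1.4 kcal/mol, is at least twice the gap's, 0.4 kcal/mol; none of these numbers says how accurate either level is.

Here the gap moves by 0.9 kcal/mol, which is within the allowance of 0.9 kcal/mol; and the order stands: the lower barrier is the cyclobutyl member's at B3LYP-D3(BJ)/def2-SVP and at B3LYP-D3(BJ)/def2-TZVP.

How often such an estimate holds was counted on some computed cases of the class; for further cases it may hold less often.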